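`N#C/[C:7](=[N:9]/[CH3:5])[NH2:8]`

The ring to hold in mind is the one the six reacting atoms form at the saddle point: H8 on N8, then C7, N9, C5, and H5 on C5, with H5 and H8 closing the loop. The step as drawn is `N#C/[C:7](=[N:9]/[CH3:5])[NH2:8]>>[H]/[N:8]=[C:7](\C#N)[N:9]=[CH2:5].[H][H]`.

Reading the reactant: C7 carries the cyano group, a double bond to N9 and a single bond to N8, which holds two hydrogens, H8 among them. N9 also holds C5, a methyl carbon with H5 as one of its three hydrogens. Reading the products: C5 is now a methylene end, C7 and N8 share a double bond, and the second product is dihydrogen. No atom on either side carries a formal charge, so the changes can be listed from the drawing alone. H5-H8 forms. C5-H5 breaks, and so does N8-H8. C5-N9 rises to a double bond, N9-C7 drops to a single bond, and C7-N8 rises to a double bond. The cyano group stays out of this list.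

The saddle point and the minima on both sides were optimised at B3LYP-D3(BJ)/def2-SVP in the gas phase. Each other level here is a single point on those geometries. Note to self, the open questions: how high is the barrier at each level, how far does the number differ from level to level, and what energy separates the two ends of the path?

For all of this, what follows is electronic energy at B3LYP-D3(BJ)/def2-SVP in the gas phase wherever nothing else is named, with each barrier counted from the minimum at the reactant end of the path. The reference number to carry through these notes is a barrier in electronic energy above the minimum at the reactant end of the path at B3LYP-D3(BJ)/def2-SVP in the gas phase that comes to 58.5 kcal/mol.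

Next level by name: same basis set, dispersion term removed. The single point there yields a barrier in electronic energy above the minimum at the reactant end of the path at B3LYP/def2-SVP//B3LYP-D3(BJ)/def2-SVP in the gas phase that comes to 59.9 kcal/mol. Then method and basis set both change. This single point returns a barrier in electronic energy above the minimum at the reactant end of the path at M06-2X/def2-TZVP//B3LYP-D3(BJ)/def2-SVP in the gas phase that comes to 64.8 kcal/mol. The last of the set brings a barrier in electronic energy above the minimum at the reactant end of the path at ωB97M-V/def2-TZVP//B3LYP-D3(BJ)/def2-SVP in the gas phase that comes to 64.2 kcal/mol.

Now the two ends of the path, in the same order of levels. The reference comes to a reaction energy of 40.1 kcal/mol in electronic energy between the minima at the two ends of the path at B3LYP-D3(BJ)/def2-SVP in the gas phase. Removing the dispersion term leaves a reaction energy of 39.7 kcal/mol in electronic energy between the minima at the two ends of the path at B3LYP/def2-SVP//B3LYP-D3(BJ)/def2-SVP in the gas phase. The next single point brings a reaction energy of 40.9 kcal/mol in electronic energy between the minima at the two ends of the path at M06-2X/def2-TZVP//B3LYP-D3(BJ)/def2-SVP in the gas phase. The last one brings a reaction energy of 40.4 kcal/mol in electronic energy between the minima at the two ends of the path at ωB97M-V/def2-TZVP//B3LYP-D3(BJ)/def2-SVP in the gas phase.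

Back to the saddle point for the shifts, again in that order. For the dispersion term, at B3LYP-D3(BJ)/def2-SVP, in electronic energy, the D3(BJ) dispersion term lowers the barrier, counted from the minimum at the reactant end of the path, by 1.4 kcal/mol. For the next level, in electronic energy in the gas phase, the change from B3LYP-D3(BJ)/def2-SVP to M06-2X/def2-TZVP//B3LYP-D3(BJ)/def2-SVP raises the barrier, counted from the minimum at the reactant end of the path, by 6.4 kcal/mol. And for the last level of the set, in electronic energy in the gas phase, the change from B3LYP-D3(BJ)/def2-SVP to ωB97M-V/def2-TZVP//B3LYP-D3(BJ)/def2-SVP raises the barrier, counted from the minimum at the reactant end of the path, by 5.7 kcal/mol.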